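Look at the two molecules before you think of any energy. In `C[N-:6][N+:5]#[C:2]C(F)(F)F` the carbon C2 carries a trifluoromethyl group, N5 bears the formal positive charge, and N6 bears the negative charge and a methyl group. In `N#C/[CH:3]=[CH:4]\C#N` each of the alkene carbons C3 and C4 carries one hydrogen and one cyano group, and the two cyano groups stand on the same side of the double bond. What has to happen? C2-C3 forms and N6-C4 forms, while C3-C4 drops to a single bond and C2-N5 drops to a double bond. The product `C[N:6]1[N:5]=[C:2](C(F)(F)F)[C@@H:3](C#N)[C@H:4]1C#N` is a five-membered ring.

Now you ask how high the barrier is, and at once you must ask a second thing: which barrier, of what kind of energy, counted from where? Let us fix the convention: unless something else is named, an energy here is an electronic energy at ωB97M-V/def2-TZVP on geometries from B3LYP-D3(BJ)/def2-SVP in the gas phase, and a barrier is counted from the separated molecules. For the saddle point the calculation gives a 1.9 kcal/mol barrier in electronic energy above the separated molecules at ωB97M-V/def2-TZVP//B3LYP-D3(BJ)/def2-SVP in the gas phase.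

That is the bare electronic energy. Zero-point energy is the vibrational energy that a molecule keeps even in its lowest vibrational state. What does it do here? On the geometry level, going from electronic energy to electronic energy with zero-point energy at B3LYP-D3(BJ)/def2-SVP in the gas phase moves the barrier, counted from the separated molecules, by 0.8 kcal/mol, which counts as about the same. The next kind is enthalpy, and going from electronic energy to enthalpy at B3LYP-D3(BJ)/def2-SVP in the gas phase moves the barrier, counted from the separated molecules, by 0.5 kcal/mol, which counts as about the same. Then comes free energy, where going from electronic energy to free energy (harmonic, 1 atm) at B3LYP-D3(BJ)/def2-SVP in the gas phase raises the barrier, counted from the separated molecules, by 14.1 kcal/mol. Does the treatment of the low modes matter? With that treatment, going from electronic energy to free energy (low modes after Grimme, 1 atm) at B3LYP-D3(BJ)/def2-SVP in the gas phase raises the barrier, counted from the separated molecules, by 14.5 kcal/mol. And the standard state? You change it and the same saddle point shows a 14.1 kcal/mol barrier in free energy (harmonic, 1 M) above the separated molecules at ωB97M-V/def2-TZVP//B3LYP-D3(BJ)/def2-SVP in the gas phase.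

So much for the kind of energy. Now the starting point of the count. From where do you count when two molecules meet, and how far apart do the possible zeros lie? In the optimised structures, counted from the complex of the two partners the barrier in electronic energy at B3LYP-D3(BJ)/def2-SVP in the gas phase is 8.6 kcal/mol higher than counted from the separated molecules. The depth of the complex is no sharp number here: in a double-zeta basis close partners borrow each other's basis functions, and that lowers both the complex and the transition state by a few kcal/mol against the separated molecules. For the same saddle point you can then quote an 8.7 kcal/mol barrier in electronic energy above the complex of the two partners at ωB97M-V/def2-TZVP//B3LYP-D3(BJ)/def2-SVP in the gas phase.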